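Student: Looking at `C1CC[CH:3]=[N+:1]([O-:5])C1.COC(=O)[C:2]#[N:9]>>COC(=O)[C:2]1=[N:9][C@@H:3]2CCCC[N:1]2[O:5]1`, which bonds have to be made and which have to be broken?

Tutor: Two bonds have to be made, C3-N9 and O5-C2, and none has to be broken outright. The step drawn here, read from left to right, is a 1,3-dipolar cycloaddition of a nitrone to a nitrile. Take the left-hand molecule to begin with. It is a ring of six atoms: N1, C3 and four methylene groups, which run from C3 round to N1. C3 carries one hydrogen and is joined to N1 by a double bond. N1 bears a formal positive charge and holds O5, which bears a formal negative charge. The partner is a small open-chain molecule. Its carbon C2 is joined by a triple bond to N9, and N9 carries nothing else. On its other side C2 carries a methyl ester group, the one substituent on the nitrile. Now read across the arrow. C3-N9 joins the nitrile nitrogen to the nitrone carbon, and O5-C2 joins the nitrone oxygen to the nitrile carbon. C3-N1 drops to a single bond. N9-C2, a triple bond in the nitrile, is a double bond in the product. O5-N1 is drawn single on both sides of the arrow. At the saddle point the reacting atoms C3, N9, C2, O5 and N1 form a ring of five atoms. The product holds a new five-membered ring, fused to the old six-membered ring through C3-N1. C3 is now a stereocentre that still bears its hydrogen, C2 still bears the ester group, and the formal charges are gone. Electronic energies in the gas phase, barriers from the separated molecules; both levels on geometries from B3LYP-D3(BJ)/def2-SVP. Between M06-2X/def2-TZVP and ωB97M-V/def2-TZVP this step's barrier moves by -1.6 kcal/mol: from 7.8 kcal/mol to 6.2 kcal/mol. Eight of ten of the 36 steps of its class computed alike show a move between -1.6 kcal/mol and -0.9 kcal/mol, with a median of -1.3 kcal/mol: this step lies at the lower edge of that span. For a next step of this class computed alike: add the class's median to the barrier at M06-2X/def2-TZVP and allow for 0.4 kcal/mol: in eight of ten or more of these steps the sum lay that near the barrier at ωB97M-V/def2-TZVP. For this step too the sum came within the allowance: 6.5 kcal/mol, 0.3 kcal/mol from its barrier at ωB97M-V/def2-TZVP; without the median added the miss is 1.6 kcal/mol; this step is one of the 36 steps counted.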